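The bonds to be made and broken are named by the atom labels of the drawn reaction, `FC(F)(F)[C:7]#[N+:5][O-:8].COC[C:2](C(F)F)=[O:1]>>COC[C@@:2]1(C(F)F)[O:8][N:5]=[C:7](C(F)(F)F)[O:1]1`.

The step drawn here, read from left to right, is a 1,3-dipolar cycloaddition of a nitrile oxide to a carbonyl group.

Two molecules stand on the left. One is trifluoroacetonitrile oxide, `[O-:8][N+:5]#[C:7]C(F)(F)F`, a chain of C7, N5 and O8 with a trifluoromethyl group on C7, a triple bond between C7 and N5, a formal positive charge on N5 and a formal negative charge on O8. The other is a ketone, `COC[C:2](=[O:1])C(F)F`, whose carbonyl carbon C2 carries a difluoromethyl group and a methoxymethyl group and is double-bonded to O1. One molecule stands on the right, `COC[C@@:2]1(C(F)F)[O:8][N:5]=[C:7](C(F)(F)F)[O:1]1`, a neutral five-membered ring of C2, O8, N5, C7 and O1. The new bonds in it are C7-O1 and O8-C2, and each joins an atom of the nitrile oxide to an atom of the ketone. No pair of atoms bonded on the left stands apart on the right. The carbonyl bond O1-C2 drops to a single bond, and C7-N5, triple on the left, is a double bond on the right. O8, terminal on the left, bridges N5 and C2 on the right, and O1, also terminal on the left, bridges C2 and C7. The neighbours of C7 in the product are the trifluoromethyl carbon, N5 and O1. C2 is a stereocentre in the product, its four substituents all different, and the drawing gives it one configuration. The formal charges on N5 and O8 are absent from the product.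

The energies are electronic, in the gas phase; reaction energies are differences between the separate, relaxed molecules of the two sides; the geometries come from B3LYP-D3(BJ)/def2-SVP and stay the same at both levels. This step's reaction energy reads -42.9 kcal/mol at M06-2X/def2-TZVP and -44.4 kcal/mol at ωB97M-V/def2-TZVP: a shift of -1.5 kcal/mol. For this class (73 counted steps), the shift has a median of -2.1 kcal/mol, eight of ten from -2.7 kcal/mol to -1.2 kcal/mol; this step is among those counted and lies inside that span. Given a further step of the class, its reaction energy at M06-2X/def2-TZVP less 2.1 kcal/mol stands for the one at ωB97M-V/def2-TZVP, allowing 0.9 kcal/mol (how far the span above reaches from its median); it is the shift's spread that the margin measures: how near either level comes to the true value is another matter. Worked on this step, -42.9 kcal/mol less 2.1 kcal/mol makes -45.0 kcal/mol, where ωB97M-V/def2-TZVP gives -44.4 kcal/mol; 0.6 kcal/mol apart, inside the margin.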